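Two bonds have to be made in `FC(F)(F)[C:6]#[N+:3][O-:1].O=C1C=CC(=O)[CH:2]=[C:8]1Br>>O=C1C=CC(=O)[C@H:2]2[O:1][N:3]=[C:6](C(F)(F)F)[C@@:8]12Br`: C6-C8 forms and O1-C2 forms. No bond has to be broken outright; C6-N3 drops to a double bond and C8-C2 drops to a single bond. One partner is trifluoroacetonitrile oxide, a small molecule built on a chain of three atoms. C6 is triple-bonded to N3, N3 carries a formal positive charge, and the O1 on its other side carries a formal negative charge. A trifluoromethyl group sits on C6, at the carbon end of the chain. The other partner is bromobenzoquinone. Its ring has six carbon atoms, and two of these are carbonyl carbons, with two ring carbons between them on each side. The reacting double bond of this ring joins C8, which carries the bromine, to C2, which carries a hydrogen, and each of these two atoms stands next to a carbonyl carbon. The ring's other carbon-carbon double bond has a hydrogen on each end. The product has a new ring of five atoms. It contains a carbon-nitrogen double bond and shares one edge with the old six-membered ring. At that edge, C8 now bears the bromine and C6, and C2 bears its hydrogen and O1.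

This reaction's class has a card (the numbers of one class's reactions, counted together), which rests on 35 reactions of our own computing; each is, as drawn, a 1,3-dipolar cycloaddition of a nitrile oxide to an alkene; without exception they pair a nitrile oxide with a 2-substituted 1,4-benzoquinone; their size: 14 to 18 non-hydrogen atoms in all. Energies are electronic energies at ωB97M-V/def2-TZVP//B3LYP-D3(BJ)/def2-SVP in the gas phase; a barrier counts from the separated molecules. 8.8 kcal/mol is the card's median barrier, and 6.0 kcal/mol to 11.1 kcal/mol holds eight of ten of its barriers. As an estimate for a member left out, the median of the others has a mean absolute error of 1.9 kcal/mol; for 57% of the members it lies within two kcal/mol. Made without this reaction, the estimate is 8.7 kcal/mol. This reaction's own calculation finds a barrier of 13.8 kcal/mol. This barrier lies over the upper end of the span in which eight of ten of the card's barriers lie. At 5.1 kcal/mol too low, the estimate's miss is larger than the card's mean error of 1.9 kcal/mol. At the saddle point, C6-C8 spans 2.09 Å to 2.20 Å over the card's middle eight tenths, is estimated at 2.14 Å and calculated at 2.16 Å; O1-C2 spans 2.16 Å to 2.37 Å over the card's middle eight tenths, is estimated at 2.26 Å and calculated at 2.26 Å.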